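`Cl/[CH:7]=[CH:1]/[CH:9]=[CH2:6].O=C(C(F)(F)F)[CH:8]=[CH2:3]`

If the group on C7 of a diene is swapped through six members, how far does the barrier for closing a ring with a vinyl ketone move, and what else moves with it? Before any number, what has to be known is what the members share. The chloro member can serve as the specimen: `Cl/[CH:7]=[CH:1]/[CH:9]=[CH2:6].O=C(C(F)(F)F)[CH:8]=[CH2:3]>>O=C(C(F)(F)F)[C@@H:8]1[CH2:6][CH:9]=[CH:1][C@H:7](Cl)[CH2:3]1`. The chain C7, C1, C9, C6 is the diene, and C8 and C3 are the double bond of the other molecule, `[CH2:3]=[CH:8]C(=O)C(F)(F)F`, with the carbonyl group on C8. Two bonds form, C6-C8 and C7-C3, and the reacting atoms form a ring of six atoms at the transition state. C9-C1 rises to a double bond. C6-C9, C1-C7 and C8-C3 each drop to a single bond.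

What differs from member to member? The group on C7 and nothing else, and C7 is itself a reacting atom, the end of the diene that takes up C3. C6, at the other end, bears two hydrogens in every member. The members can be sorted by the atom that joins C7. In the chloro, bromo and fluoro members that atom is a halogen. In the nitro member, `C=C/C=C/[N+](=O)[O-]`, it is a nitrogen with a formal positive charge. In the cyano member, `C=C/C=C/C#N`, and the methyl member, `C=C/C=C/C`, it is a carbon, triple-bonded to nitrogen in the one and bearing three hydrogens in the other.

Does this sorting carry over to the barriers? That needs energies, and a convention for them: energies are given in electronic energy at ωB97M-V/def2-TZVP//B3LYP-D3(BJ)/def2-SVP in the gas phase, unless something else is named, and a barrier is counted from the separated molecules. Begin with the chloro and nitro members: the barrier in electronic energy above the separated molecules at ωB97M-V/def2-TZVP//B3LYP-D3(BJ)/def2-SVP in the gas phase for the chloro member, 13.8 kcal/mol, and that for the nitro member, 13.6 kcal/mol, are about the same. Bromo and cyano come next: the barrier in electronic energy above the separated molecules at ωB97M-V/def2-TZVP//B3LYP-D3(BJ)/def2-SVP in the gas phase for the bromo member, 13.7 kcal/mol, is lower than that for the cyano member, 14.9 kcal/mol. Then methyl and fluoro: the barrier in electronic energy above the separated molecules at ωB97M-V/def2-TZVP//B3LYP-D3(BJ)/def2-SVP in the gas phase for the methyl member, 12.5 kcal/mol, and that for the fluoro member, 13.1 kcal/mol, are about the same. How wide is the whole spread? The six members cover a range of 2.4 kcal/mol between the lowest and the highest value of the barrier in electronic energy above the separated molecules at ωB97M-V/def2-TZVP//B3LYP-D3(BJ)/def2-SVP in the gas phase in the series.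

A barrier is one number for the whole event. What has to be known next is how far the new bonds have come at the saddle point. Here, by bond order is meant the Wiberg bond order in the IAO basis, at B3LYP-D3(BJ)/def2-SVP. As for the position of that point on the path, the transition state is early in all six members.

Are the two new bonds even with each other? Take the two groups joined through carbon. C6-C8 has made 27% of its change in bond order at the transition state of the cyano member, and C7-C3 has made 46% of its change in bond order. C6-C8 has made 20% of its change in bond order at the transition state of the methyl member, and C7-C3 has made 47% of its change in bond order.

Can that evenness be put as one figure for each member? The calculation places the halogen members at a synchronicity of 0.67 at the transition state of the chloro member, a synchronicity of 0.66 at the transition state of the bromo member and a synchronicity of 0.63 at the transition state of the fluoro member. The remaining three come to a synchronicity of 0.68 at the transition state of the nitro member, a synchronicity of 0.75 at the transition state of the cyano member and a synchronicity of 0.60 at the transition state of the methyl member.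

One question is left, the distance at the carbon that carries the group. How long is the forming bond at each saddle point? The halogen members show C7-C3 at 2.06 Å at the transition state of the chloro member, C7-C3 at 2.07 Å at the transition state of the bromo member and C7-C3 at 2.05 Å at the transition state of the fluoro member. The other three show C7-C3 at 2.06 Å at the transition state of the nitro member, C7-C3 at 2.10 Å at the transition state of the cyano member and C7-C3 at 2.04 Å at the transition state of the methyl member.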